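How far apart do the two values of this step's barrier stand, and what margin do I keep on a further step of its class?

The ring of atoms in which the bonds change has six members at the saddle point of this step: `CC(C)(C)[C:4](=[O:3])[CH:6](O)[OH:5]>>CC(C)(C)[CH:4]([OH:3])[C:6](O)=[O:5]`. The steps classed with this one are steps that start from one molecule, taken from two public data sets and computed anew; they share one pattern of bonds with it: a carbon-hydrogen bond forms, a hydrogen-oxygen bond forms, a carbon-hydrogen bond breaks, a hydrogen-oxygen bond breaks, a carbon-oxygen single bond becomes a double bond and a carbon-oxygen double bond becomes a single bond. The class takes in which changing bonds share an atom and leaves out all else in a structure; in size the members go up to 10 non-hydrogen atoms.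

The members of that ring are C4, O3, H5, O5, C6 and H6. The reactant is a neutral open-chain ketone with a geminal diol carbon beside its carbonyl group, and no atom in it has a formal charge. C4 is the carbonyl carbon: it is double-bonded to O3, and its other neighbours are C6 and the quaternary carbon of a tert-butyl group. C6 bears H6 and two hydroxyl groups, one of them O5 with its hydrogen H5. On the carbon side, the C6-H6 bond breaks and the C4-H6 bond forms. On the oxygen side, the O5-H5 bond breaks and the O3-H5 bond forms. C4-O3 drops to a single bond, and C6-O5 rises to a double bond. New in the product is a carboxylic acid group at C6, which now bears O5 as its carbonyl oxygen beside the second hydroxyl group. C4 is now a secondary alcohol carbon, bearing the former H6 and the hydroxyl group O3-H5 next to the tert-butyl group.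

Measured from the minimum at the reactant end of the path, the two barriers share one level, B3LYP-D3(BJ)/def2-SVP, which also gave geometries and harmonic frequencies; the gas counts as ideal, 1 atm, 298.15 K; in this class one molecule passes through the saddle point. Three terms lead from the electronic barrier to the free energy of activation: zero-point energy, thermal enthalpy, and minus the temperature times the entropy, each as a change. This step's barrier goes from 39.6 kcal/mol in electronic energy to 36.5 kcal/mol in free energy: by -3.1 kcal/mol. 76 of this class's steps give a median correction of -3.2 kcal/mol; their middle four fifths span -4.3 kcal/mol to -2.5 kcal/mol; the step told here lies inside that range. With only the electronic barrier of a further step in hand: take off 3.2 kcal/mol, keep 1.1 kcal/mol as margin; at least four of five counted steps lay inside. For this step the median correction gives 36.4 kcal/mol, the computed barrier 36.5 kcal/mol: a gap of 0.1 kcal/mol, inside the margin.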